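Begin at the reactant end of the path, before any bond has started to change. You have one molecule in front of you, and the whole step, as drawn, runs `c1ccc(-[c:6]2[n:9][n:4][n:2](-c3ccoc3)[n:7]2)cc1>>c1ccc([C:6]#[N+:7][N-:2]c2ccoc2)cc1.[N:9]#[N:4]`. As drawn, from left to right, this step is a loss of dinitrogen from a 2,5-disubstituted tetrazole to a nitrile imine.

So what exactly is the reactant? Its core is a tetrazole ring, and as drawn that ring has five atoms, one carbon and four nitrogens. Take a walk round it with the labels. C6 is the carbon. It is bonded to N9 on one side and to N7 on the other. N9 is bonded to N4, N4 to N2, and N2 to N7.

Which atoms carry groups? Two of the five. C6 bears a phenyl ring. N2 bears a furan ring, joined through a ring carbon that is not bonded to the ring oxygen. N9, N4 and N7 bear no group at all. Notice the neighbours: N7 sits between the two substituted atoms, N4 is next to N2, and N9 is next to C6.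

Now, which bonds have to go? Look at the two products. One is dinitrogen, made of N9 and N4. The other is the nitrile imine, a chain of C6, N7 and N2, with the phenyl ring on C6 at one end and the furan ring on N2 at the other. For N9 and N4 to depart as one molecule, each must be cut from its other ring neighbour. C6-N9 breaks. N2-N4 breaks. Those are the two bonds that break, and they flank the pair N9 and N4. No new bond joins atoms that were apart in the reactant: every pair bonded in the products is already bonded in the ring.

What do the drawn products show for the pairs that stay bonded? C6 and N7 are joined by a triple bond in the nitrile imine, with a positive formal charge on N7 and a negative one on N2. N9 and N4 are joined by a triple bond in dinitrogen. The phenyl ring stays on C6 and the furan ring stays on N2 through the whole step.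

Energies are electronic, at B3LYP-D3(BJ)/def2-SVP in the gas phase, counted from the minimum at the reactant end of the path; how far a bond has come means the share made of its change in Wiberg bond order between the path's two ends. This step's barrier is 39.1 kcal/mol and its reaction energy +19.4 kcal/mol. The saddle point has C6-N9 at 1.80 Å (bond order 0.52) and N2-N4 at 2.21 Å (bond order 0.29). On the mean the two breaking bonds have come 69% of their way at the saddle point; the 74 steps of its class computed alike show a median of 68%, eight of ten between 67% and 71%: this step lies inside that span. These steps split at their median reaction energy, +20.4 kcal/mol: the less uphill half has its saddle points at a median of 68%, the other half at 69%: in this class the two halves do not part clearly; this step is of the less uphill half. From class to class: of the 87 classes computed alike, the third whose median reaction energies are the most downhill (-107.9 kcal/mol to -31.5 kcal/mol) has its classes' saddle points at a median of 27%, the middle third 39%, the third at the uphill end (-9.5 kcal/mol to +39.7 kcal/mol) 51%; this step's class, at +20.4 kcal/mol, is of the last third; for related steps textbooks know this direction, the more downhill the earlier the saddle point, as the Hammond postulate.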